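I start from what is drawn: `O=c1o[cH:8][c:2](-c2ccccc2)[cH:5][cH:9]1.CO[C:7]#[CH:3]>>CO[C:7]1=[CH:3][C@H:8]2OC(=O)[C@@H:9]1[CH:5]=[C:2]2c1ccccc1`. C8 carries one hydrogen and sits beside the ring oxygen. C9 carries one hydrogen and sits beside the ring carbonyl carbon. The phenyl group stands on C2, next to C8, and C5 lies between C2 and C9. On the alkyne, C7 carries the methoxy group and C3 carries a hydrogen. The step drawn here, read from left to right, is a Diels-Alder reaction of a 2-pyrone with an alkyne.

Two bonds form: C9-C7 and C8-C3. I read the pairing off the labels. The alkyne carbon with the methoxy group meets the ring carbon beside the carbonyl. The alkyne carbon with the hydrogen meets the ring carbon beside the oxygen. C5-C2 rises to a double bond. C2-C8 drops to a single bond, and so does C9-C5. The triple bond C7-C3 ends as a double bond.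

What is open? How high is the barrier of this step? From which starting point do I count it? What does it come to when I keep the geometries and change the level?

I need a convention now: the level is ωB97M-V/def2-TZVP//B3LYP-D3(BJ)/def2-SVP in the gas phase and the energies are given in electronic energy, unless something else is named; a barrier is counted from the separated molecules. The calculation finds a barrier in electronic energy above the separated molecules at ωB97M-V/def2-TZVP//B3LYP-D3(BJ)/def2-SVP in the gas phase that comes to 20.6 kcal/mol.

That is one number for one saddle point. Now I move the zero. The two partners can start apart, or from the complex they form at the reactant end of the path. The second starting point brings a barrier in electronic energy above the complex of the two partners at ωB97M-V/def2-TZVP//B3LYP-D3(BJ)/def2-SVP in the gas phase that comes to 27.1 kcal/mol. How far apart do the two zeros lie at the level of the geometries? Counted from the complex of the two partners the barrier in electronic energy at B3LYP-D3(BJ)/def2-SVP in the gas phase is 8.3 kcal/mol higher than counted from the separated molecules. One caution: in a basis of this size each partner borrows the other's basis functions once the two are close, which lowers the complex and the transition state by a few kcal/mol against the separated molecules (basis-set superposition).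

Next I hold the geometries and the zero still. Only the level changes. With the saddle point and the minima on both sides kept as optimised at B3LYP-D3(BJ)/def2-SVP, the barrier in electronic energy above the separated molecules in the gas phase comes to 16.8 kcal/mol at B3LYP-D3(BJ)/def2-SVP, 14.5 kcal/mol at PBE0-D3(BJ)/def2-SVP, 16.5 kcal/mol at PBE0-D3(BJ)/def2-TZVP, 23.4 kcal/mol at ωB97X-D/def2-TZVP and 20.6 kcal/mol at ωB97M-V/def2-TZVP.

I take each comparison with the geometry's own level in turn. In electronic energy in the gas phase, the change from B3LYP-D3(BJ)/def2-SVP to PBE0-D3(BJ)/def2-SVP//B3LYP-D3(BJ)/def2-SVP lowers the barrier, counted from the separated molecules, by 2.3 kcal/mol. Then I swap the basis too, and in electronic energy in the gas phase, the change from B3LYP-D3(BJ)/def2-SVP to PBE0-D3(BJ)/def2-TZVP//B3LYP-D3(BJ)/def2-SVP moves the barrier, counted from the separated molecules, by 0.3 kcal/mol, which counts as about the same. Finally, in electronic energy in the gas phase, the change from B3LYP-D3(BJ)/def2-SVP to ωB97X-D/def2-TZVP//B3LYP-D3(BJ)/def2-SVP raises the barrier, counted from the separated molecules, by 6.6 kcal/mol.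

Where does the step lead? It leads to `COC1=C[C@H]2OC(=O)[C@@H]1C=C2c1ccccc1`. The step has a -41.6 kcal/mol reaction energy in electronic energy between the minima at the two ends of the path at B3LYP-D3(BJ)/def2-SVP in the gas phase. The path ends with a -45.8 kcal/mol reaction energy in electronic energy between the minima at the two ends of the path at ωB97M-V/def2-TZVP//B3LYP-D3(BJ)/def2-SVP in the gas phase.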